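`O=[C:9]=[CH:7]Br.COC[CH:3]=[O:6]>>COC[C@H:3]1[C@@H:7](Br)[C:9](=O)[O:6]1`

`O=[C:9]=[CH:7]F.COC[CH:3]=[O:6]>>COC[C@H:3]1[C@@H:7](F)[C:9](=O)[O:6]1`

The pair shown is made of two reactions of a single class: from left to right as drawn, a [2+2] cycloaddition of a ketene with a carbonyl compound to a beta-lactone each time.

The bromo member carries a bromine atom on C7 where the fluoro member carries a fluorine atom. On the left-hand side of each reaction stand two molecules: a ketene, with C7 double-bonded to C9, and methoxyacetaldehyde, whose carbonyl group is C3 double-bonded to O6. The right-hand side holds a single molecule, a beta-lactone with a four-membered ring of C3, C7, C9 and O6. That right-hand side has two bonds absent from the left-hand side: C7-C3 and C9-O6. The double bond C7-C9 drops to a single bond, and the double bond C3-O6 drops to a single bond. The halogen stands directly on C7, an atom whose bonds change. On the left-hand side C7 is the end carbon of the ketene, bonded to C9; on the right-hand side it is the ring carbon between C3 and C9.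

Right-hand side less left-hand side, taken between the separate, relaxed molecules of the two sides: that is either member's reaction energy; which member has the lower, that is the more negative, reaction energy is said only for differences above 1.0 kcal/mol; the structures of reactants and products were optimised once, in the gas phase, and both media use them; only the medium changes; the reaction energies stay electronic and at B3LYP-D3(BJ)/def2-SVP.

For the reaction energy in the gas phase the calculation returns -37.2 kcal/mol for the bromo member and -45.7 kcal/mol for the fluoro member: a difference of 8.5 kcal/mol, and the fluoro member lies lower.

In a conductor-like polarizable continuum model of toluene the bromo member shows a reaction energy of -36.9 kcal/mol, the fluoro member one of -45.5 kcal/mol; the difference comes to 8.6 kcal/mol, and the lower value belongs to the fluoro member.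

Run the fluoro member's reaction forwards and the bromo member's backwards, on paper: the energy of that exchange is the fluoro member's reaction energy less the bromo member's.

From the gas phase to the conductor-like model of toluene, +0.3 kcal/mol is the shift of the bromo member's reaction energy and +0.2 kcal/mol that of the fluoro member's; the difference reads -8.5 kcal/mol in the gas phase and -8.6 kcal/mol in the conductor-like model of toluene and so changes by 0.1 kcal/mol.

From 357 reactions of this class 461 pairs were formed and counted: by size, reaction energies shift by 0.2 kcal/mol in the median and differences change by 0.2 kcal/mol; eight in ten differences change by no more than 0.4 kcal/mol; a lower member is named in the gas phase in 393 pairs; in the conductor-like model of toluene that member stays lower in 387, gives way in none, and the call is too close in 6; that count includes this pair.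

Given a further pair from this class, carry the difference in the gas phase over unchanged; eight times out of ten the difference in the conductor-like model of toluene lies within 0.4 kcal/mol of that; of the 393 ranked pairs the ranking survives in 387; for a single reaction energy the median shift, 0.2 kcal/mol, is not above the 0.2 kcal/mol by which a difference changes; the accuracy of the continuum model is not what these counts test.

In this pair the difference changes by 0.1 kcal/mol, within the rule's 0.4 kcal/mol; and the fluoro member keeps the lower reaction energy from the gas phase to the conductor-like model of toluene.

How often such an estimate holds was counted on some computed cases of the class; for further cases it may hold less often.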